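Good morning, everyone; you have one step on the board today: `CO[B:3](OC)[CH2:7]/[CH:8]=[CH:5]/c1ccc(Cl)cc1>>CO[B:3](OC)[C@@H:5](c1ccc(Cl)cc1)[CH:8]=[CH2:7]`. The forecaster reasoned from the vacant p orbital on boron, which was expected to reach across the allyl fragment and bridge both ends at once. The step drawn here, read from left to right, is a 1,3-borotropic shift of an allylboron compound.

Read the labels with me. In the reactant, B3 carries two methoxy groups and is bonded to C7, a methylene end, and the double bond lies between C8 and C5. C5 carries the chlorophenyl ring. In the product, B3 is bonded to C5, which still carries that ring, and the double bond lies between C7 and C8 at the end of the chain. So B3-C5 forms and B3-C7 breaks, while C8-C5 drops to a single bond and C7-C8 rises to a double bond.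

With only these drawings in hand, what can you say about the height of the climb? The forecaster argued that the oxygen lone pairs of the two methoxy groups would donate into that same orbital. With the orbital partly occupied, the bridging should be weaker and the barrier should be raised.

And where on the path should the transition state lie? The forecaster reasoned that the double bond would lose its conjugation with the chlorophenyl ring on the way to the product. It concluded that the product would be less stable than the reactant. It also concluded that the transition state would be late, with the forming bond already developed and the breaking bond stretched further. At that point boron should be partly bonded to both C5 and C7. It guessed a length for each of these two bonds, and it expected B3-C7 to be the longer.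

Now leave the drawings and open the calculation. Energies are given in electronic energy with zero-point energy at PBE0-D3(BJ)/def2-TZVP//B3LYP-D3(BJ)/def2-SVP in the gas phase, unless something else is named, and a barrier is counted from the reactant at its lowest located minimum. By bond order is meant the Wiberg bond order in the IAO basis, by charge the IAO charge, at B3LYP-D3(BJ)/def2-SVP.

How high is the climb? The calculation gives a barrier in electronic energy with zero-point energy above the reactant at its lowest located minimum at PBE0-D3(BJ)/def2-TZVP//B3LYP-D3(BJ)/def2-SVP in the gas phase that comes to 38.5 kcal/mol. The blind forecast of 36.0 kcal/mol for the barrier in electronic energy with zero-point energy above the reactant at its lowest located minimum at PBE0-D3(BJ)/def2-TZVP//B3LYP-D3(BJ)/def2-SVP in the gas phase came out 2.5 kcal/mol too low. For the whole step, the computed result is a reaction energy of 5.8 kcal/mol in electronic energy with zero-point energy between the separate, relaxed molecules of the two sides at PBE0-D3(BJ)/def2-TZVP//B3LYP-D3(BJ)/def2-SVP in the gas phase.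

What kind of path is this? The optimised transition state has a single imaginary frequency of 495i cm-1, and the path has a single stage. In that mode the two bonds to boron share the motion: B3-C5 makes up 49% of the stretching of the two forming and breaking bonds in the imaginary mode, and B3-C7 makes up 51% of the stretching of the two forming and breaking bonds in the imaginary mode.

Take the lengths next, one bond at a time. For the bond that forms, the path ends with a B3-C5 distance of 1.60 Å at the product end of the path and passes through a B3-C5 distance of 1.90 Å at the transition state. The forecast of 2.07 Å for B3-C5 came out 0.17 Å too long. For the bond that breaks, the path starts from a B3-C7 distance of 1.59 Å at the reactant end of the path and passes through a B3-C7 distance of 1.94 Å at the transition state. The forecast of 2.17 Å for B3-C7 came out 0.23 Å too long. Set the two side by side and you can read this: B3-C5 at the transition state, 1.90 Å, is shorter than B3-C7, 1.94 Å.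

What about the charges on the two carbons that exchange boron? At the start you find C7 with a charge of -0.41 e at the reactant end of the path and C5 with a charge of -0.16 e. Move on to the top of the climb and you find C7 with a charge of -0.34 e at the transition state and C5 with a charge of -0.24 e. And boron? Here the path has B3 with a charge of 0.50 e at the reactant end of the path and B3 with a charge of 0.51 e at the transition state.

Finally, how far has each bond come? The two bonds to boron appear as B3-C5 with a bond order of 0.46 and B3-C7 with a bond order of 0.44. Inside the allyl chain you see C7-C8 with a bond order of 1.34 and C8-C5 with a bond order of 1.20. Now put those bond orders on a scale from one end of the path to the other: B3-C5 stands at 50% of its change in bond order, and B3-C7 stands at 54% of its change in bond order. The two forming and breaking bonds have made 52% of their change in bond order on average, and the calculation assigns a synchronicity of 0.96 at the transition state. As to where the transition state lies on the path, the blind forecast that the transition state would be late does not hold: the transition state is central.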